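`C[N:5](C)[C:9](C)(C)C.C[CH:8]=[O:4]`

Three carbon groups sit on N5 of the amine `C[N:5](C)[C:9](C)(C)C`: two methyl groups and a tert-butyl group, whose quaternary carbon C9 bears three methyl groups besides N5. Its partner is acetaldehyde, `C[CH:8]=[O:4]`, in which a carbonyl group joins C8 to O4; C8 also bears one methyl group and one hydrogen, and O4 bears nothing beyond C8. As drawn, the reaction is `C[N:5](C)[C:9](C)(C)C.C[CH:8]=[O:4]>>C[C@H:8]([O:4][C:9](C)(C)C)[N:5](C)C`. A class means here the same pattern of bonds that form, break or change their order, between the same elements; its members are steps of two public data sets, computed anew.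

The amine supplies N5 and C9, and the aldehyde supplies C8 and O4. The one hydrogen at any of these four reacting atoms stands on C8, and it stays there. The C9-N5 bond breaks, so the tert-butyl group parts from the nitrogen as a unit and keeps its three methyl groups. Two bonds form in the same step: N5-C8 joins the amine nitrogen to the carbonyl carbon, and C9-O4 joins the quaternary carbon to the carbonyl oxygen. The C8-O4 bond drops to a single bond, and these two atoms stay bonded. At the saddle point the reacting atoms form a ring of four atoms, running through N5, C8, O4 and C9. The product is `C[C@H:8]([O:4][C:9](C)(C)C)[N:5](C)C`. New in it are N5-C8 and C9-O4: C8 now bears four different groups, namely methyl, hydrogen, O4 and N5, and is drawn with one configuration; O4 links C8 to the tert-butyl group; N5 bears C8 and two methyl groups.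

Both barriers are electronic energies in the gas phase, counted from the separated molecules, on geometries from B3LYP-D3(BJ)/def2-SVP. The barrier of this step: 56.4 kcal/mol at B3LYP/def2-SVP; 48.8 kcal/mol at B3LYP-D3(BJ)/def2-SVP; the move, -7.6 kcal/mol. Over 121 steps of the class, computed alike, that change has a median of -5.4 kcal/mol; its middle eight tenths run from -7.3 kcal/mol to -4.1 kcal/mol: this step lies under the lower end of that span. The barrier at B3LYP/def2-SVP with the class's median added came within 1.9 kcal/mol of the barrier at B3LYP-D3(BJ)/def2-SVP in eight of ten or more of these steps: allow for as much on a next step of the class. This step's own sum, 51.0 kcal/mol, misses its barrier at B3LYP-D3(BJ)/def2-SVP by 2.2 kcal/mol: more than the allowance; without the median added the miss is 7.6 kcal/mol; this step is one of the 121 steps counted.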